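Which bonds have to be made and broken in `COC(=O)[N-:6]/[N+:2](C)=[N:5]/C.c1coc([C:1]#[CH:9])c1>>COC(=O)[N:6]1[N:2](C)[N:5](C)[CH:9]=[C:1]1c1ccco1`?

As drawn, from left to right, this step is a 1,3-dipolar cycloaddition of an azimine to an alkyne.

Two bonds form: N5-C9 and N6-C1. N5-N2 drops to a single bond. C9-C1, a triple bond in the alkyne, stands as a double bond in the product. No bond is lost outright: every atom that is bonded to a neighbour at the start keeps that neighbour at the end.

What are the two molecules that meet? The azimine `C/[N:5]=[N+:2](\C)[N-:6]C(=O)OC` is an open chain of three nitrogen atoms. N2 is the central atom of the chain and carries the formal positive charge. N6, at one end, carries the formal negative charge. N5, at the other end, is joined to N2 by the drawn double bond. The alkyne `[CH:9]#[C:1]c1ccco1` has C9 as its terminal carbon and C1 as its inner carbon.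

What sits on the reacting atoms? N5 bears a methyl group, and so does the central N2. N6 bears a methoxycarbonyl group, so a carbonyl carbon stands right next to N6. C1 bears a furan ring, attached through the ring carbon next to the ring oxygen. C9 bears a single hydrogen atom and nothing else.

Which end of the chain meets which end of the alkyne? As drawn, N5, the end with the methyl group, bonds to C9, the carbon with the hydrogen atom. N6, the end with the methoxycarbonyl group, bonds to C1, the carbon with the furan ring.

What stands at the end of the step? The product is `COC(=O)[N:6]1[C:1](c2ccco2)=[CH:9][N:5](C)[N:2]1C`, and it carries no formal charges. It is a five-membered ring with three nitrogen atoms in a row and two carbon atoms. Going round from N6, the ring runs through N2, N5, C9 and C1, and C1 closes back onto N6. Each atom keeps its group: methyl on N2 and on N5, methoxycarbonyl on N6, furan on C1, hydrogen on C9.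

A bond's progress is the share made of its change in Wiberg bond order from end to end of the path; the energies, electronic, in the gas phase, at B3LYP-D3(BJ)/def2-SVP, count from the complex of the two partners. 14.3 kcal/mol up to the saddle point, -49.4 kcal/mol from end to end of the path. At the saddle point N5-C9 measures 1.99 Å (bond order 0.42) and N6-C1 measures 2.36 Å (bond order 0.21).

The 158 steps of its class, computed alike, have a median of 30% for how far the two forming bonds have come at the saddle point, and eight of ten lie between 28% and 32%; here it is 29% on the mean: this step lies at the lower edge of that span, within a point of its end. Of these steps the half with a reaction energy of -51.5 kcal/mol or under has its saddle points at a median of 29%, the other half at 30%: within a point of each other: in this class the two halves do not part; this step is of the less downhill half. Three classes computed alike, in the order of their median reaction energies, each with that median and with the median of how far the bonds have come at its saddle points: this step's class, 158 steps: -51.5 kcal/mol, 30%; a Claisen-type [3,3]-sigmatropic rearrangement of an allyl vinyl or allyl aryl ether, sulfide or amine, 2,117 steps: -16.3 kcal/mol, 44%; a Nazarov cyclisation, 34 steps: -2.8 kcal/mol, 45%. Eight of ten or more of the steps of this step's class keep within 2 points of its median; allow for as much on a next step of the class.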